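Read the two partners as drawn. The diene `[CH2:1]=[CH:8][C:3](=[CH2:9])CC` carries an ethyl group on C3, an inner carbon of the four-carbon chain C1, C8, C3, C9; both ends, C1 and C9, are plain methylene carbons. The alkene `[CH2:7]=[CH:4]C(N)=O` has a primary amide group on C4, and C7 is its methylene end. In the product `CC[C:3]1=[CH:8][CH2:1][CH2:7][C@H:4](C(N)=O)[CH2:9]1` a ring has closed. C1-C7 forms and C9-C4 forms. C1-C8, C3-C9 and C7-C4 each drop to a single bond, and C8-C3 rises to a double bond. The calculation has the reacting atoms in a ring of six at the saddle point, endo and with the amide carbonyl group s-cis to the C7-C4 double bond.

How high is the climb? The forecaster reasoned that the amide group makes the alkene a willing partner, but that the nitrogen feeds electrons into the carbonyl group. It expected the barrier to suffer somewhat from that. The ethyl group was thought to cost next to nothing. For the overall energy the forecaster argued that two pi bonds are traded for two sigma bonds in an unstrained ring, so a strong release of energy should follow.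

A convention is needed here: unless something else is named, an energy here is an electronic energy at ωB97M-V/def2-TZVP on geometries from B3LYP-D3(BJ)/def2-SVP in the gas phase, and a barrier is counted from the separated molecules. For the approach of the two molecules the calculation finds a barrier of 17.1 kcal/mol in electronic energy above the separated molecules at ωB97M-V/def2-TZVP//B3LYP-D3(BJ)/def2-SVP in the gas phase. On the height of the climb, the blind forecast of 21.5 kcal/mol for the barrier in electronic energy above the separated molecules at ωB97M-V/def2-TZVP//B3LYP-D3(BJ)/def2-SVP in the gas phase came out 4.4 kcal/mol too high. The whole step comes with a -47.6 kcal/mol reaction energy in electronic energy between the separate, relaxed molecules of the two sides at ωB97M-V/def2-TZVP//B3LYP-D3(BJ)/def2-SVP in the gas phase. The blind forecast of -40.5 kcal/mol for the reaction energy in electronic energy between the separate, relaxed molecules of the two sides at ωB97M-V/def2-TZVP//B3LYP-D3(BJ)/def2-SVP in the gas phase came out 7.1 kcal/mol too high.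

That same saddle point can be quoted in other kinds of energy. Step by step, going from electronic energy to electronic energy with zero-point energy at B3LYP-D3(BJ)/def2-SVP in the gas phase raises the barrier, counted from the separated molecules, by 1.6 kcal/mol. Next, going from electronic energy to enthalpy at B3LYP-D3(BJ)/def2-SVP in the gas phase moves the barrier, counted from the separated molecules, by 0.8 kcal/mol, which counts as about the same. Then comes the free energy: going from electronic energy to free energy (harmonic, 1 atm) at B3LYP-D3(BJ)/def2-SVP in the gas phase raises the barrier, counted from the separated molecules, by 14.3 kcal/mol. Soft vibrations can be handled after Grimme: the entropy of each vibration is placed between that of a harmonic oscillator and that of a free rotor, closer to the rotor the softer the vibration, while zero-point energy and enthalpy stay harmonic. With this treatment, going from electronic energy to free energy (low modes after Grimme, 1 atm) at B3LYP-D3(BJ)/def2-SVP in the gas phase raises the barrier, counted from the separated molecules, by 15.1 kcal/mol. With the other standard state the same saddle point has a barrier of 29.5 kcal/mol in free energy (harmonic, 1 M) above the separated molecules at ωB97M-V/def2-TZVP//B3LYP-D3(BJ)/def2-SVP in the gas phase, and with the Grimme treatment on top a barrier of 30.3 kcal/mol in free energy (low modes after Grimme, 1 M) above the separated molecules at ωB97M-V/def2-TZVP//B3LYP-D3(BJ)/def2-SVP in the gas phase.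

The remaining question is where the count starts. The two partners can first settle into a complex, and from there the optimised structures yield a barrier of 20.4 kcal/mol in electronic energy above the complex of the two partners at ωB97M-V/def2-TZVP//B3LYP-D3(BJ)/def2-SVP in the gas phase. The free energy from this same start comes out as a barrier of 24.0 kcal/mol in free energy (harmonic, 1 M) above the complex of the two partners at ωB97M-V/def2-TZVP//B3LYP-D3(BJ)/def2-SVP in the gas phase.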